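The step `O=[N+]([O-])c1cccc(/[CH:6]=[CH:7]/[CH2:3][N:4]=[N+:8]=[N-:2])c1>>O=[N+]([O-])c1cccc([C@H:6]([N:2]=[N+:8]=[N-:4])[CH:7]=[CH2:3])c1` starts from a three-carbon chain with a different group at each end: C3, a methylene carbon, bears the azide group through N4, and C6, which carries one hydrogen, bears a benzene ring with a nitro group meta to the point of attachment. The step drawn here, read from left to right, is a [3,3]-sigmatropic shift of an allylic azide (Winstein rearrangement).

In the reactant, C6 and C7 are joined by a double bond with trans geometry, and C7 and C3 by a single bond. The azide group runs from N4, bonded to C3, through the middle nitrogen N8, which has the formal positive charge, to the terminal N2, which has the formal negative charge. The product is an isomer of the reactant in which the azide group stands on the carbon next to the benzene ring. Its C6 bears four different groups: hydrogen, the ring, C7 and N2. This makes C6 a stereocentre, drawn with one defined configuration. C7 and C3 make up a vinyl group with C3 as its methylene end. On the product side N2-C6 is the new bond, and N4-C3 is gone. C3-C7 rises to a double bond, and C7-C6 drops to a single bond. The azide group is attached through the opposite end of its nitrogen chain: N2 is the nitrogen bonded to carbon, and N4 is the terminal nitrogen with the formal negative charge.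

Only the level of the energy changes: the geometries are those of B3LYP-D3(BJ)/def2-SVP; all energies are electronic energies in the gas phase; a reaction energy is the difference between the reactant and the product, each at its lowest located minimum. This step's reaction energy reads 4.2 kcal/mol at B3LYP-D3(BJ)/def2-SVP and 1.9 kcal/mol at ωB97M-V/def2-TZVP: a shift of -2.3 kcal/mol. In this class, with 108 steps counted, the shift has its median at -1.6 kcal/mol; -2.5 kcal/mol to -0.5 kcal/mol holds eight of ten; this step is among those counted and lies inside that span. For a further step in this class, its reaction energy at B3LYP-D3(BJ)/def2-SVP less 1.6 kcal/mol stands for the one at ωB97M-V/def2-TZVP, give or take 1.1 kcal/mol, as far as that span reaches from the median; the margin is on the shift between the two levels alone, not on how accurate either level is. Applied to this step, the rule turns 4.2 kcal/mol into 2.6 kcal/mol (less 1.6 kcal/mol); at ωB97M-V/def2-TZVP the calculation gives 1.9 kcal/mol, 0.7 kcal/mol away, inside the margin.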